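Two bonds have to be made in `CC(=O)[C:1]#[N+:9][O-:3].C[C:4]#[C:8]C=O>>CC(=O)[c:1]1[n:9][o:3][c:4](C)[c:8]1C=O`: C1-C8 and O3-C4, and no drawn bond has to be broken outright. The step drawn here, read from left to right, is a 1,3-dipolar cycloaddition of a nitrile oxide to an alkyne.

Look at the left-hand side with me. What is the nitrile oxide? It is `CC(=O)[C:1]#[N+:9][O-:3]`, a chain of three reacting atoms: C1, N9 and O3. C1 is joined to N9 by a triple bond, N9 carries a formal positive charge, O3 carries a formal negative charge, and N9-O3 links the two. What sits on C1? An acetyl group, whose carbonyl carbon is bonded straight to C1. N9 and O3 bear no substituent at all.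

Now the alkyne, `C[C:4]#[C:8]C=O`. Its two reacting atoms are C4 and C8, joined by the triple bond C8-C4. What does each bear? C4 carries a methyl group, C8 a formyl group. You can see that the two ends differ, and the drawn reaction pairs them in one way: the acetyl-bearing C1 meets the formyl-bearing C8, and O3 meets the methyl-bearing C4.

Where does that leave the two triple bonds? C1-N9 and C8-C4 are each drawn as a triple bond on the left and as a bond of the new ring on the right, while N9-O3 is drawn single on both sides. At the saddle point the reacting atoms form a ring of five atoms.

What is new in the product `CC(=O)[c:1]1[n:9][o:3][c:4](C)[c:8]1C=O`? A five-membered ring, closed by C1-C8 and O3-C4, with N9 bonded to O3, the acetyl group on C1, the methyl group on C4 and the formyl group on C8.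

Counted from the separated molecules: electronic energies, gas phase, geometries from B3LYP-D3(BJ)/def2-SVP throughout. At B3LYP-D3(BJ)/def2-SVP this step's barrier is 7.4 kcal/mol, at ωB97M-V/def2-TZVP 11.1 kcal/mol: a move by +3.7 kcal/mol. The class's own record, 107 steps computed alike: a median move of +4.4 kcal/mol, eight of ten from +3.4 kcal/mol to +6.1 kcal/mol: this step lies inside that span. A next step of this class computed alike: its barrier at B3LYP-D3(BJ)/def2-SVP plus the class's median, give or take 1.7 kcal/mol, is what to expect at ωB97M-V/def2-TZVP: it held in eight of ten or more of these steps. Tried on this step: 11.8 kcal/mol expected, 11.1 kcal/mol found at ωB97M-V/def2-TZVP: off by 0.7 kcal/mol, inside the allowance.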